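`CCOc1cccc[n:5]1.C/C=C/[CH2:9][Br:1]`

Notes to self on this step. The nucleophile side is a pyridine ring: six ring atoms, with N5 in the ring and an ethoxy group on the ring carbon right next to N5. The other partner is a short chain. C9 is a methylene carbon that carries Br1, its other neighbour is a carbon of a trans double bond, and a methyl group closes the chain at the far end of that double bond.

The reaction as drawn: `CCOc1cccc[n:5]1.C/C=C/[CH2:9][Br:1]>>C/C=C/[CH2:9][n+:5]1ccccc1OCC.[Br-:1]`.

The step drawn here, read from left to right, is a Menshutkin-type alkylation of an azine at nitrogen by an alkyl halide.

Reading the two sides, N5-C9 forms and C9-Br1 breaks. Both partners are neutral on the left; on the right N5 carries a formal positive charge and Br1 stands as bromide.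

The forecaster reasoned that the double bond next to C9 should lower the barrier. It argued that the ethoxy group should weaken N5 as a nucleophile, through its inductive pull and its place beside the nitrogen. The forecaster thought that the polar medium should help a step that separates charge. It expected a barrier somewhat above that of a plain pyridine with an allylic bromide. The forecaster reasoned that nucleophile and leaving group should exchange at C9 in a single event, and it concluded that N5-C9 and C9-Br1 should change in step. The transition state should be central, and the path should run in one stage.

Now the path itself. Barriers are counted from the complex of the two partners; unless something else is named they are given in electronic energy, in a conductor-like polarizable continuum model of acetonitrile, at B3LYP-D3(BJ)/ma-def2-SVP (with p functions on hydrogen); the geometries were optimised in that medium too. The charges are IAO charges and the bond orders are of Wiberg's kind, in the IAO basis.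

Where does the transition state lie? The transition state lies at 44% of the stretch of the path in which the bonds change.

At that point, look at N5-C9 and C9-Br1. 44% into the stretch of the path in which the bonds change, the electronic energy at B3LYP-D3(BJ)/ma-def2-SVP (with p functions on hydrogen) in a conductor-like polarizable continuum model of acetonitrile stands at 11.2 kcal/mol above the complex of the two partners; N5-C9 is 2.36 Å long (bond order 0.20), C9-Br1 is 2.63 Å long (0.37).

The climb comes out as a barrier in electronic energy above the complex of the two partners at ωB97M-V/def2-TZVP//B3LYP-D3(BJ)/ma-def2-SVP (with p functions on hydrogen) in a conductor-like polarizable continuum model of acetonitrile that comes to 17.4 kcal/mol. Beside it stands a barrier in electronic energy above the complex of the two partners at B3LYP-D3(BJ)/ma-def2-SVP (with p functions on hydrogen) in a conductor-like polarizable continuum model of acetonitrile that comes to 11.2 kcal/mol. The blind forecast of 18.0 kcal/mol for the barrier in electronic energy above the complex of the two partners at B3LYP-D3(BJ)/ma-def2-SVP (with p functions on hydrogen) in a conductor-like polarizable continuum model of acetonitrile was 6.8 kcal/mol too high.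

As for the position by bond order, the blind forecast that the transition state would be central holds: the two forming and breaking bonds have made 40% of their change in bond order at the transition state, on average: by that measure (under 40% early, over 60% late) it is central; where it lies on the way, in per cent of the stretch, is another measure.

Do the two bonds change together or one after the other? The blind forecast that the two bonds would change together along the path does not hold: along the path C9-Br1 changes before N5-C9. Per bond, C9-Br1 reaches half of its change at 37% of the stretch of the path in which the bonds change, and N5-C9 reaches half of its change at 68% of that stretch.

And the shape of the path? The blind forecast that the path would run in one stage holds: along the path the bonds change in one stage.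

Now back to N5 and Br1, each seen from C9. 97% into the stretch of the path in which the bonds change, the electronic energy at B3LYP-D3(BJ)/ma-def2-SVP (with p functions on hydrogen) in a conductor-like polarizable continuum model of acetonitrile stands at 8.0 kcal/mol below the complex of the two partners; N5-C9 is 1.65 Å long (bond order 0.82), C9-Br1 is 3.22 Å long (0.03). The point at 97% of that stretch is not the path's end: its energy stands 12.1 kcal/mol above the minimum at the product end of the path. The calculation gives a -20.1 kcal/mol reaction energy in electronic energy between the minima at the two ends of the path at B3LYP-D3(BJ)/ma-def2-SVP (with p functions on hydrogen) in a conductor-like polarizable continuum model of acetonitrile.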